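Exam question: follow the step `CC[C:3](=O)[O:2]/[CH:1]=[N:8]/C>>CC[C:3](=O)[N:8](C)[CH:1]=[O:2]` along its path, and state where the transition state lies and how high the barrier stands.

Answer: at the reactant end, C3 carries an ethyl group and a doubly bonded oxygen, and its remaining single bond goes to O2. O2 is joined to C1, C1 carries one hydrogen and a double bond to N8, and N8 carries a methyl group. The atoms C3, O2, C1 and N8 form an open chain, with N8 and C3 at its two ends and no bond between them. On the right of the arrow, N8 carries three carbons: the methyl carbon, C1 and C3. C1 keeps its hydrogen and is doubly bonded to O2. The ethyl group and the doubly bonded oxygen stay on C3.

The step drawn here, read from left to right, is a Mumm rearrangement.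

Reading the two drawings against each other, N8-C3 forms and O2-C3 breaks. C1-N8 drops to a single bond, and C1-O2 rises to a double bond. In both drawings C1 stays joined to N8 and to O2.

For the energies that come, the level is B3LYP-D3(BJ)/def2-SVP in the gas phase and the energies are given in electronic energy, unless something else is named; a barrier is counted from the minimum at the reactant end of the path. For the bonds, the bond orders are of Wiberg's kind, in the IAO basis and the charges are IAO charges.

The atoms to watch are N8 and C3, with O2 as the partner that C3 holds in the reactant: 1% into the stretch of the path in which the bonds change, the electronic energy at B3LYP-D3(BJ)/def2-SVP in the gas phase stands at 3.5 kcal/mol above the minimum at the reactant end of the path; N8-C3 is 2.54 Å long (bond order 0.02), O2-C3 is 1.42 Å long (0.87).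

Where on this stretch does the transition state lie? The transition state comes at 38% of the stretch of the path in which the bonds change.

What do N8-C3 and O2-C3 look like at that point? 38% into the stretch of the path in which the bonds change, the electronic energy at B3LYP-D3(BJ)/def2-SVP in the gas phase stands at 19.4 kcal/mol above the minimum at the reactant end of the path; N8-C3 is 1.94 Å long (bond order 0.40), O2-C3 is 1.80 Å long (0.45).

How high is the barrier? The climb comes out as a 19.4 kcal/mol barrier in electronic energy above the minimum at the reactant end of the path at B3LYP-D3(BJ)/def2-SVP in the gas phase. Beside that figure stands a 20.6 kcal/mol barrier in electronic energy above the minimum at the reactant end of the path at ωB97M-V/def2-TZVP//B3LYP-D3(BJ)/def2-SVP in the gas phase.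

How far have the two bonds changed in bond order at the transition state? The two forming and breaking bonds have made 46% of their change in bond order at the transition state, on average: by that measure (under 40% early, over 60% late) it is central; where it lies on the way, in per cent of the stretch, is another measure. The path runs in one stage.

Toward the other end of the stretch, the bonds to read are again N8-C3 and O2-C3: 99% into the stretch of the path in which the bonds change, the electronic energy at B3LYP-D3(BJ)/def2-SVP in the gas phase stands at 12.1 kcal/mol below the minimum at the reactant end of the path; N8-C3 is 1.45 Å long (bond order 0.95), O2-C3 is 2.72 Å long (0.01).

The point at 99% of that stretch is not the path's end: its energy stands 8.3 kcal/mol above the minimum at the product end of the path. The calculation gives a reaction energy of -20.4 kcal/mol in electronic energy between the minima at the two ends of the path at B3LYP-D3(BJ)/def2-SVP in the gas phase.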